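What happens to the atoms in this step, and how high is its barrier?

Start with the groups, reading them off the structures as drawn: `C/[C:3]([C:5](=[OH+])[CH:1]=[CH2:9])=[CH:8]\c1ccccc1>>C[C:3]1=[C:5](O)[CH+:1][CH2:9][C@@H:8]1c1ccccc1`. As drawn, from left to right, this step is a Nazarov cyclisation.

The reactant is a cation built on an open chain of five carbon atoms, in the order C9, C1, C5, C3, C8. The middle atom, C5, bears the oxygen of a protonated carbonyl group, and the formal positive charge is drawn on that oxygen. On one side of C5 stands a vinyl group: C1 carries one hydrogen and is double-bonded to C9, a methylene end. On the other side stands a substituted alkene: C3 carries a methyl group and is double-bonded to C8, and C8 carries one hydrogen and a phenyl group. The two ends of the chain, C9 and C8, share no bond in the reactant. One end has two hydrogens and the other has a hydrogen and a phenyl group.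

In this step C9-C8 forms. C9-C1 drops to a single bond, and C3-C8 drops to a single bond.

The new ring in the product has five carbon atoms. C8 now bears its hydrogen and phenyl group as a stereocentre, and C9 is a ring methylene. C1 carries one hydrogen and the formal positive charge. C5 bears a neutral hydroxyl group, C3 still bears its methyl group, and the one double bond of the ring joins these two atoms.

Barriers from the reactant at its lowest located minimum, in electronic energy, in the gas phase, on geometries optimised at B3LYP-D3(BJ)/def2-SVP. This step's barrier reads 17.0 kcal/mol at B3LYP-D3(BJ)/def2-SVP and 16.8 kcal/mol at B3LYP-D3(BJ)/def2-TZVP, a move by -0.2 kcal/mol. Eight of ten of the 73 steps of its class computed alike show a move between -1.4 kcal/mol and +0.2 kcal/mol, with a median of -0.4 kcal/mol: this step lies inside that span. A small median move, -0.4 kcal/mol: what counts on a next step of this class computed alike is the allowance, 1.0 kcal/mol around the barrier at B3LYP-D3(BJ)/def2-SVP with the median added: it held in eight of ten or more of these steps. For this step too the sum came within the allowance: 16.6 kcal/mol, 0.2 kcal/mol from its barrier at B3LYP-D3(BJ)/def2-TZVP; with nothing added the two barriers lie 0.2 kcal/mol apart; this step is itself among the 73 steps counted.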